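`C[CH:9]=[O:6].C/[CH:4]=[N:7]/[CH3:1]`

Six atoms make up the ring in which the bonds change at the saddle point: C1, H1, C9, O6, C4 and N7. The partners are the aldehyde `C[CH:9]=[O:6]` and the imine `C/[CH:4]=[N:7]/[CH3:1]`, and what they give is `C[CH2:9][O:6][CH:4](C)[N:7]=[CH2:1]`.

What must happen around that ring? C9-H1 forms and C4-O6 forms, two new bonds between the two molecules. C1-H1 breaks, so the hydrogen leaves the methyl group on nitrogen and ends on the former carbonyl carbon. C9-O6 drops to a single bond. C4-N7 drops to a single bond. C1-N7 rises to a double bond. The imine double bond has thus moved across the nitrogen, and the oxygen has become the bridge of an ether.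

Where do the structures come from? The saddle point and the minima on both sides of it were optimised at B3LYP-D3(BJ)/def2-SVP in the gas phase; the other two levels are single points on those structures.

How is the energy counted? By this convention: what follows is electronic energy at B3LYP-D3(BJ)/def2-SVP in the gas phase wherever nothing else is named, with each barrier counted from the separated molecules.

How high is the barrier at the level of the geometries? For this hydrogen shift with ether formation the calculation gives a barrier of 32.6 kcal/mol in electronic energy above the separated molecules at B3LYP-D3(BJ)/def2-SVP in the gas phase.

What comes out of the single points? One of them yields a barrier of 37.6 kcal/mol in electronic energy above the separated molecules at M06-2X/def2-TZVP//B3LYP-D3(BJ)/def2-SVP in the gas phase. The other yields a barrier of 38.5 kcal/mol in electronic energy above the separated molecules at ωB97M-V/def2-TZVP//B3LYP-D3(BJ)/def2-SVP in the gas phase.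

What is the shift of each against the level of the geometries? For the one, in electronic energy in the gas phase, the change from B3LYP-D3(BJ)/def2-SVP to M06-2X/def2-TZVP//B3LYP-D3(BJ)/def2-SVP raises the barrier, counted from the separated molecules, by 5.0 kcal/mol. For the other, in electronic energy in the gas phase, the change from B3LYP-D3(BJ)/def2-SVP to ωB97M-V/def2-TZVP//B3LYP-D3(BJ)/def2-SVP raises the barrier, counted from the separated molecules, by 5.9 kcal/mol.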